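The bonds to be made and broken can be read from the labels in `CCC(=O)c1cccc[c:6]1[O:8]/[C:4](C)=[N:2]/C>>CCC(=O)c1cccc[c:6]1[N:2](C)[C:4](C)=[O:8]`: C6-N2 has to be made and C6-O8 has to be broken. The step drawn here, read from left to right, is a Chapman rearrangement.

The reactant is a benzene ring with two groups on neighbouring carbons. One group is a propanoyl ketone, an ethyl group on a carbonyl carbon attached to the ring. The other group starts at O8, which is bonded to ring carbon C6. O8 links the ring to C4, and C4 carries a methyl group and a double bond to N2. N2 carries a methyl group of its own and has no bond to the ring in the reactant. That chain of atoms makes the reactant an aryl imidate. C6 stands next to the ring carbon that bears the propanoyl group, and its other neighbour in the ring is a carbon bearing hydrogen.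

Among the labelled atoms, one bond forms, one breaks and two change order. C6-O8 breaks and C6-N2 forms, both at the same ring carbon. O8-C4 rises to a double bond, and C4-N2 drops to a single bond. No bond to hydrogen forms or breaks, and every atom is drawn without a formal charge.

The product is a tertiary amide and an isomer of the reactant. N2 now bears the ring through C6, its methyl group and C4, while C4 bears its methyl group and a carbonyl oxygen, O8. The propanoyl group is drawn the same on both sides.

In this class one molecule passes through the saddle point; level, geometries and harmonic frequencies: B3LYP-D3(BJ)/def2-SVP; an ideal gas, 298.15 K, 1 atm; barriers count from the reactant at its lowest located minimum. The Gibbs free energy of activation is the electronic barrier plus the changes in zero-point energy and thermal enthalpy, plus the entropy term, which is minus the temperature times the change in entropy. 33.7 kcal/mol in electronic energy, 33.7 kcal/mol in free energy: a correction of 0.0 kcal/mol. In the 127 reactions counted for this class the median correction is -1.0 kcal/mol, four in five from -1.7 kcal/mol to -0.5 kcal/mol; here it lies over that range. Among these reactions a correction of -1.0 kcal/mol brought the electronic barrier to the one in free energy, within a margin of 0.7 kcal/mol, in at least four cases in five. Here: 33.7 kcal/mol less 1.0 kcal/mol leaves 32.7 kcal/mol, against 33.7 kcal/mol computed: 1.0 kcal/mol apart, outside the margin.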